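`C[C:7](N[N:8](C)[N:5]=O)=[O:3]`

Two bonds have to be made here and one has to go. N8-C7 forms, N5-O3 forms, and N8-N5 breaks. The starting material is `C[C:7](N[N:8](C)[N:5]=O)=[O:3]`: an acetyl group whose carbonyl carbon C7 is joined through an NH unit to N8, and N8 carries a methyl group and the nitroso nitrogen N5. In the product `C[C:7]1([O:3][N:5]=O)N[N:8]1C` the nitroso group has left N8 and now hangs on O3, the oxygen that was the carbonyl oxygen. C7-O3 drops to a single bond. N8 is now tied to C7, so a three-membered ring of C7, the NH nitrogen and N8 is closed. At the saddle point the reacting atoms C7, O3, N5 and N8 form a ring of four atoms.

For someone planning a route the plain question is how high the climb to that saddle point is. A second question comes with it: how much does the answer move when the same structures are handed to another level of theory? The saddle point and the minima on both sides were optimised at B3LYP-D3(BJ)/def2-SVP, and the other three levels are single points on those structures. On conventions, what follows is electronic energy at B3LYP-D3(BJ)/def2-SVP in the gas phase wherever nothing else is named, with each barrier counted from the minimum at the reactant end of the path.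

The shifts come before the barriers themselves. Going to the closest relative of the starting level, set against B3LYP-D3(BJ)/def2-SVP, B3LYP/def2-SVP//B3LYP-D3(BJ)/def2-SVP moves the barrier, counted from the minimum at the reactant end of the path, by 0.1 kcal/mol, which counts as about the same, both in electronic energy in the gas phase. Next in line, set against B3LYP-D3(BJ)/def2-SVP, M06-2X/def2-TZVP//B3LYP-D3(BJ)/def2-SVP raises the barrier, counted from the minimum at the reactant end of the path, by 1.8 kcal/mol, both in electronic energy in the gas phase. For the remaining level, set against B3LYP-D3(BJ)/def2-SVP, ωB97M-V/def2-TZVP//B3LYP-D3(BJ)/def2-SVP moves the barrier, counted from the minimum at the reactant end of the path, by 0.5 kcal/mol, which counts as about the same, both in electronic energy in the gas phase.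

Now the heights. According to the calculation, the barrier in electronic energy above the minimum at the reactant end of the path in the gas phase, always with the saddle point and the minima on both sides as optimised at B3LYP-D3(BJ)/def2-SVP, comes to 65.5 kcal/mol at B3LYP-D3(BJ)/def2-SVP, 65.7 kcal/mol at B3LYP/def2-SVP, 67.3 kcal/mol at M06-2X/def2-TZVP and 66.0 kcal/mol at ωB97M-V/def2-TZVP.

What does the product end of the path cost against the starting material? At the level of the geometries the calculation gives a 50.7 kcal/mol reaction energy in electronic energy between the minima at the two ends of the path at B3LYP-D3(BJ)/def2-SVP in the gas phase. The next level gives a 49.9 kcal/mol reaction energy in electronic energy between the minima at the two ends of the path at B3LYP/def2-SVP//B3LYP-D3(BJ)/def2-SVP in the gas phase. After that the calculation gives a 42.6 kcal/mol reaction energy in electronic energy between the minima at the two ends of the path at M06-2X/def2-TZVP//B3LYP-D3(BJ)/def2-SVP in the gas phase. The remaining single point gives a 42.8 kcal/mol reaction energy in electronic energy between the minima at the two ends of the path at ωB97M-V/def2-TZVP//B3LYP-D3(BJ)/def2-SVP in the gas phase.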